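Two carbon-carbon bonds have to be made in `O=[C:2]=[CH2:9].C[Si](C)(C)[C:3](C)=[C:7]=O>>C[Si](C)(C)[C@:3]1(C)[C:2](=O)[CH2:9][C:7]1=O`: C9-C7 forms and C2-C3 forms. On the same drawing, C9-C2 drops to a single bond and C3-C7 drops to a single bond. As drawn, from left to right, this step is a [2+2] cycloaddition of two ketenes to a cyclobutane-1,3-dione. The left-hand partner, `[CH2:9]=[C:2]=O`, is plain ketene: C9 is its methylene end, carrying two hydrogens, and C2 is its central carbon, double-bonded to oxygen. The right-hand partner, `C[C:3](=[C:7]=O)[Si](C)(C)C`, is a disubstituted ketene: C7 is its central carbon, double-bonded to oxygen, and C3 is its end carbon. C3 carries a methyl group and a trimethylsilyl group, the latter joined through silicon. Each new bond ties the end carbon of one ketene to the central carbon of the other. The product, `C[C:3]1([Si](C)(C)C)[C:2](=O)[CH2:9][C:7]1=O`, is a single molecule built on a four-membered ring of carbon atoms. The ring order is C3, C2, C9, C7. On the product side, C2 and C7 are ketone carbons, each with its oxygen double-bonded, and C9 is a ring methylene between them. C3 is now a quaternary carbon. Throughout this class two molecules become one; the two reaction energies told here are taken between the separate, relaxed molecules of the two sides, as the product side's energy less the reactant side's; energies, geometries and harmonic frequencies alike come from B3LYP-D3(BJ)/def2-SVP, gas phase. The correction of this step is +4.2 kcal/mol: its reaction energy is -26.6 kcal/mol in electronic energy and -22.4 kcal/mol with zero-point energy. Zero-point energy is what vibrations hold even at absolute zero; two molecules end as one, so free motion has turned into further vibrations, and the product side holds more zero-point energy. Taking every class together, over 22,029 computed steps in which two molecules become one, none larger than 28 non-hydrogen atoms, the middle one of the corrections is +4.5 kcal/mol; four in five stay between +3.4 kcal/mol and +5.6 kcal/mol; a step of an unknown class can go by this: add 4.5 kcal/mol to its electronic reaction energy, give or take 1.1 kcal/mol. That count is mostly of cycloadditions, though, and a whole class of any kind can lie outside its margin. For the 52 steps counted in this class alone the correction has a median of +3.4 kcal/mol and spans +3.2 kcal/mol to +3.7 kcal/mol in four cases of five; this step lies over that range. For a further step of the class: add 3.4 kcal/mol to its electronic reaction energy to obtain the one with zero-point energy; margin 0.3 kcal/mol (how far that range reaches from its median); such a margin covers the correction alone and says nothing of how accurate either reaction energy is. For this step the coarser estimate is -22.1 kcal/mol, the computed value -22.4 kcal/mol: 0.3 kcal/mol away, inside the coarser rule's margin of 1.1 kcal/mol. By the class's median, -26.6 kcal/mol plus 3.4 kcal/mol, the estimate for this step is -23.2 kcal/mol: a gap of 0.8 kcal/mol to the computed -22.4 kcal/mol, outside the class's margin of 0.3 kcal/mol; the nearer estimate is the coarser one.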